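`O=[N+]([O-])c1ccc([N:1]=[N+:4]=[N-:9])cc1.C/[CH:5]=[CH:7]\C=O`

Start with the ring of five atoms in which the bonds change, and take nothing about it on trust: N1, N4 and N9 come from the azide, C5 and C7 from the alkene. The step as drawn is `O=[N+]([O-])c1ccc([N:1]=[N+:4]=[N-:9])cc1.C/[CH:5]=[CH:7]\C=O>>C[C@H:5]1[N:9]=[N:4][N:1](c2ccc([N+](=O)[O-])cc2)[C@H:7]1C=O`. The step drawn here, read from left to right, is a 1,3-dipolar cycloaddition of an azide to an alkene.

Read the drawing atom by atom. N1 carries the aryl ring with its nitro group, N4 is the middle atom of the azide chain with the formal plus charge, and N9 is the free end with the formal minus charge. C7 carries the aldehyde group, C5 the methyl group, and the two share a double bond. Two bonds form, N1-C7 and N9-C5, and they close the ring. C7-C5 drops to a single bond, and N1-N4 drops to a single bond too. In the drawn product N4 and N9 are joined by a double bond, N1 keeps its aryl ring, and C5 and C7 keep their groups.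

So much for the drawing. What exactly do the numbers to come mean? Unless the sentence names something else, read every energy as electronic energy at B3LYP-D3(BJ)/def2-SVP in the gas phase and every barrier as measured from the complex of the two partners. Also, bond orders are Wiberg bond orders in the IAO basis.

On the climb, how long are N1-C7 and N9-C5, and what energy stands against them? At 24% of the stretch of the path in which the bonds change, the electronic energy at B3LYP-D3(BJ)/def2-SVP in the gas phase is 15.7 kcal/mol above the complex of the two partners, with N1-C7 at 2.38 Å (bond order 0.12), N9-C5 at 2.27 Å (0.18).

And where, exactly, does the transition state lie? The transition state lies at 46% of the stretch of the path in which the bonds change. The carbonyl group on C7 stands s-trans there, its oxygen on the side of its bond to C7 away from the double bond C7-C5.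

By what measure is that position early or late? Early or late is judged here by the bond orders: on average the two forming bonds have come 38% of their way at the transition state (early under 40%, late over 60%), which makes it early; the place on the way, in per cent of the stretch, is a second measure. Along the path the bonds change in one stage.

How high is that barrier, and what does a second level make of it? The calculation gives a barrier that comes to 19.4 kcal/mol in electronic energy above the complex of the two partners at B3LYP-D3(BJ)/def2-SVP in the gas phase. Set beside it stands a barrier that comes to 23.7 kcal/mol in electronic energy above the complex of the two partners at ωB97M-V/def2-TZVP//B3LYP-D3(BJ)/def2-SVP in the gas phase.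

Beyond the transition state, how long are N1-C7 and N9-C5, and where does the energy stand? At 75% of the stretch of the path in which the bonds change, the electronic energy at B3LYP-D3(BJ)/def2-SVP in the gas phase is 8.6 kcal/mol above the complex of the two partners, with N1-C7 at 1.90 Å (bond order 0.64), N9-C5 at 1.60 Å (0.85). The path goes on beyond the point at 75% of that stretch: the energy there is still 26.8 kcal/mol above the minimum at the product end of the path. The computed step has a reaction energy of -18.2 kcal/mol in electronic energy between the minima at the two ends of the path at B3LYP-D3(BJ)/def2-SVP in the gas phase.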